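How high is the barrier of the step `O=C/[CH:5]=[CH:7]/[CH:3]=[CH:1]/CCC[CH:4]=[CH2:2]>>O=C[C@H:5]1[CH2:2][C@@H:4]2CCC[C@H:1]2[CH:3]=[CH:7]1`, and where along the path does its transition state stand?

The forecaster reasoned that the conjugated unit C5, C7, C3, C1 would act as the diene and that the terminal alkene C4, C2 would act as the dienophile. The step drawn here, read from left to right, is an intramolecular Diels-Alder reaction. As drawn, the aldehyde stands on C5 and a chain of three methylene groups joins C1 to C4. Two bonds form, C1-C4 and C5-C2. C3-C7 rises to a double bond, while C1-C3, C7-C5 and C4-C2 each drop to a single bond. The product is drawn with a six-membered ring fused to a five-membered ring, and the aldehyde stays on the six-membered ring.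

The barrier comes first. The forecaster reasoned that the aldehyde would make the diene electron-poor against a plain terminal alkene. It judged the electronic match to be modest and expected that to keep the barrier up. It also reasoned that the tether would remove the main entropic cost of bringing the partners toward each other. Closing a five-membered ring through the tether should add some cost. The forecaster thought that a trans ring fusion would demand a more stretched tether than the cis alternative, and that this should add a little to the barrier.

The two forming bonds come next. The forecaster argued that the short chain would pull C1 and C4 toward each other, so C1-C4 should be the shorter contact of the two. It expected the untethered C5-C2 to form more loosely. It assumed that the aldehyde-bearing end would meet a nucleophilic methylene end across that gap.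

The last question is the position of the transition state. The forecaster pictured both bonds still long and the diene not yet rehybridized, and it concluded that the transition state would be central.

Now the calculation, beginning with the energy. Here the level is ωB97M-V/def2-TZVP//B3LYP-D3(BJ)/def2-SVP in the gas phase, energies are told in free energy (harmonic, 1 M) and a barrier is measured from the minimum at the reactant end of the path, save where something else is named. The climb to the saddle point comes out as a barrier of 27.9 kcal/mol at ωB97M-V/def2-TZVP//B3LYP-D3(BJ)/def2-SVP in the gas phase, in free energy (harmonic, 1 M), above the minimum at the reactant end of the path. The blind forecast of 30.0 kcal/mol for the barrier in free energy (harmonic, 1 M) above the minimum at the reactant end of the path at ωB97M-V/def2-TZVP//B3LYP-D3(BJ)/def2-SVP in the gas phase was 2.1 kcal/mol too high. For the step from end to end the calculation gives a -27.0 kcal/mol reaction energy at ωB97M-V/def2-TZVP//B3LYP-D3(BJ)/def2-SVP in the gas phase, in free energy (harmonic, 1 M), between the minima at the two ends of the path.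

The geometry is the next matter. The transition state treated here has a trans ring fusion and is s-trans, with the oxygen of the carbonyl group on C5 on the side of its bond to C5 away from the double bond C7-C5. The optimised structure has C1-C4 at 2.14 Å at the transition state. The forecast of 2.15 Å for C1-C4 was 0.01 Å too long, which counts as a hit. The second new bond stands at C5-C2 at 2.27 Å. The forecast of 2.35 Å for C5-C2 was 0.08 Å too long, which counts as a hit. In the finished rings the computed values are C1-C4 at 1.53 Å at the product end of the path and C5-C2 at 1.55 Å.

The electronic side of the saddle point needs one convention: by bond order is meant the Wiberg bond order in the IAO basis, by charge the IAO charge, at B3LYP-D3(BJ)/def2-SVP. The new bonds carry a C1-C4 bond order of 0.41 at the transition state and a C5-C2 bond order of 0.36. Along the old diene the computed structure has a C1-C3 bond order of 1.41, a C3-C7 bond order of 1.44 and a C7-C5 bond order of 1.40. The old alkene bond shows a C4-C2 bond order of 1.48.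

The motion across the saddle point is a single imaginary frequency of 479i cm-1. Of the stretching of the two forming bonds in the imaginary mode, C1-C4 makes up 51%. The calculation assigns the step a synchronicity of 0.93 at the transition state, and the path runs in one stage. C1-C4 has made 41% of its change in bond order at the transition state, and C5-C2 has made 36% of its change in bond order. The two forming bonds have made 38% of their change in bond order on average. The blind forecast that the transition state would be central does not hold: the saddle point is early.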